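Two bonds are at issue in `N#CC/[CH:9]=[CH:3]/[CH2:5][O:1][C:7](C(F)(F)F)=[NH:6]>>N#CC[C@H:9]([CH:3]=[CH2:5])[NH:6][C:7](C(F)(F)F)=[O:1]`: N6-C9 forms and O1-C5 breaks. What else has to change? Read the two sides atom by atom. On the left, O1 is bonded to C5 and C7, N6 is joined to C7 by a double bond, and C9 and C3 share the carbon-carbon double bond. C7 carries the trifluoromethyl group, and C9 carries the methylene group that bears the cyano group. On the right, C7-O1 rises to a double bond and N6-C7 drops to a single bond. At the other end of the chain, C5-C3 rises to a double bond and C3-C9 drops to a single bond. As drawn, from left to right, this step is a [3,3]-sigmatropic rearrangement of an allylic imidate to an amide (the Overman type).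

At the saddle point the reacting atoms form a ring of six atoms, in a chair shape. What has to be known next is where the structures come from. The saddle point and the minima on both sides were optimised at B3LYP-D3(BJ)/def2-SVP in gas phase, and every other level in this account is a single point on those geometries. How high is the barrier at the geometry's own level? What does each other level give on the same structures? And how far does each value stand from the first one?

Here the level is B3LYP-D3(BJ)/def2-SVP in the gas phase, energies are told in electronic energy and a barrier is measured from the reactant at its lowest located minimum, save where something else is named. Reaching the saddle point takes a 33.4 kcal/mol barrier in electronic energy above the reactant at its lowest located minimum at B3LYP-D3(BJ)/def2-SVP in the gas phase. The single points begin with a 31.5 kcal/mol barrier in electronic energy above the reactant at its lowest located minimum at B3LYP-D3(BJ)/6-31G(d)//B3LYP-D3(BJ)/def2-SVP in the gas phase. The next basis set brings a 32.4 kcal/mol barrier in electronic energy above the reactant at its lowest located minimum at B3LYP-D3(BJ)/def2-TZVP//B3LYP-D3(BJ)/def2-SVP in the gas phase. A second functional enters with a 37.6 kcal/mol barrier in electronic energy above the reactant at its lowest located minimum at ωB97X-D/6-311+G(d,p)//B3LYP-D3(BJ)/def2-SVP in the gas phase. Its other basis set comes with a 39.0 kcal/mol barrier in electronic energy above the reactant at its lowest located minimum at ωB97X-D/def2-TZVP//B3LYP-D3(BJ)/def2-SVP in the gas phase. A third functional closes the series with a 39.7 kcal/mol barrier in electronic energy above the reactant at its lowest located minimum at M06-2X/6-311+G(d,p)//B3LYP-D3(BJ)/def2-SVP in the gas phase.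

What about the two ends of the path, taken in the same order? The step as drawn carries a -17.9 kcal/mol reaction energy in electronic energy between the reactant and the product, each at its lowest located minimum at B3LYP-D3(BJ)/def2-SVP in the gas phase. The single points on the same minima bring a -17.2 kcal/mol reaction energy in electronic energy between the reactant and the product, each at its lowest located minimum at B3LYP-D3(BJ)/6-31G(d)//B3LYP-D3(BJ)/def2-SVP in the gas phase, and then a -16.7 kcal/mol reaction energy in electronic energy between the reactant and the product, each at its lowest located minimum at B3LYP-D3(BJ)/def2-TZVP//B3LYP-D3(BJ)/def2-SVP in the gas phase. The second functional has a -18.8 kcal/mol reaction energy in electronic energy between the reactant and the product, each at its lowest located minimum at ωB97X-D/6-311+G(d,p)//B3LYP-D3(BJ)/def2-SVP in the gas phase, and then a -17.6 kcal/mol reaction energy in electronic energy between the reactant and the product, each at its lowest located minimum at ωB97X-D/def2-TZVP//B3LYP-D3(BJ)/def2-SVP in the gas phase. The third has a -15.8 kcal/mol reaction energy in electronic energy between the reactant and the product, each at its lowest located minimum at M06-2X/6-311+G(d,p)//B3LYP-D3(BJ)/def2-SVP in the gas phase.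

That leaves the question of distance: how far does each barrier stand from the geometry's own value? Taking the basis sets of the opening functional in turn, going from B3LYP-D3(BJ)/def2-SVP to B3LYP-D3(BJ)/6-31G(d)//B3LYP-D3(BJ)/def2-SVP, in electronic energy in the gas phase, lowers the barrier, counted from the reactant at its lowest located minimum, by 1.9 kcal/mol. Next, going from B3LYP-D3(BJ)/def2-SVP to B3LYP-D3(BJ)/def2-TZVP//B3LYP-D3(BJ)/def2-SVP, in electronic energy in the gas phase, moves the barrier, counted from the reactant at its lowest located minimum, by 1.0 kcal/mol: the two values count as about the same. With the second functional, going from B3LYP-D3(BJ)/def2-SVP to ωB97X-D/6-311+G(d,p)//B3LYP-D3(BJ)/def2-SVP, in electronic energy in the gas phase, raises the barrier, counted from the reactant at its lowest located minimum, by 4.2 kcal/mol. Its other basis set is the next case: going from B3LYP-D3(BJ)/def2-SVP to ωB97X-D/def2-TZVP//B3LYP-D3(BJ)/def2-SVP, in electronic energy in the gas phase, raises the barrier, counted from the reactant at its lowest located minimum, by 5.6 kcal/mol. For the third functional, going from B3LYP-D3(BJ)/def2-SVP to M06-2X/6-311+G(d,p)//B3LYP-D3(BJ)/def2-SVP, in electronic energy in the gas phase, raises the barrier, counted from the reactant at its lowest located minimum, by 6.3 kcal/mol.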